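`O=[C:3]=[CH:1]F.CC(C)(C)[CH:2]=[O:6]>>CC(C)(C)[C@@H:2]1[C@H:1](F)[C:3](=O)[O:6]1`

`O=[C:3]=[CH:1]Br.CC(C)(C)[CH:2]=[O:6]>>CC(C)(C)[C@@H:2]1[C@H:1](Br)[C:3](=O)[O:6]1`

Taken from left to right as drawn, the one reaction is a [2+2] cycloaddition of a ketene with a carbonyl compound to a beta-lactone and so is the other.

Both the fluoro member and the bromo member take the same aldehyde, `CC(C)(C)[CH:2]=[O:6]`, on the left-hand side: its carbonyl carbon C2 carries a tert-butyl group and a hydrogen and is double-bonded to O6. The partner in each case is a ketene, in which C3 is double-bonded to C1 and to an oxygen atom, and C1 carries a hydrogen and a halogen. On the right-hand side of each reaction stands one molecule, a beta-lactone, whose four-membered ring runs from C1 through C2, O6 and C3 back to C1. The right-hand side has two bonds that the left-hand side lacks, C1-C2 and C3-O6, each a new single bond. C1-C3 drops to a single bond, and C2-O6 drops to a single bond; the double bonds between these atoms are gone. The group that changes is the halogen: the fluoro member has fluorine on C1, and the bromo member has bromine there. On the left-hand side this group sits directly on the ketene carbon C1, an atom whose bonds change, next to C3. On the right-hand side it sits on the ring carbon C1, again directly on that atom, next to C2 and C3.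

Gas phase and electronic energy are common to the four reaction energies; lower means more negative or less positive, and a lower member is named only where the two differ by more than 1.0 kcal/mol; the same structures, those optimised at B3LYP-D3(BJ)/def2-SVP, are used at both levels; either member's reaction energy is a difference between the separate, relaxed molecules of the two sides: right-hand side less left-hand side. The fluoro member has a reaction energy of -44.8 kcal/mol at B3LYP-D3(BJ)/def2-SVP, the bromo member one of -34.0 kcal/mol: the fluoro member is lower in reaction energy by 10.8 kcal/mol. For the reaction energy at ωB97M-V/def2-TZVP the calculation returns -44.9 kcal/mol for the fluoro member and -34.3 kcal/mol for the bromo member; the fluoro member's reaction energy is the lower of the two, by 10.6 kcal/mol. The bromo member's reaction energy less the fluoro member's equals the energy of an exchange on paper, in which the bromo member's reaction runs forwards and the fluoro member's backwards. Putting ωB97M-V/def2-TZVP in place of B3LYP-D3(BJ)/def2-SVP shifts the fluoro member's reaction energy by -0.1 kcal/mol and the bromo member's by -0.3 kcal/mol; the difference reads +10.8 kcal/mol at B3LYP-D3(BJ)/def2-SVP and +10.6 kcal/mol at ωB97M-V/def2-TZVP and so changes by 0.2 kcal/mol. Within the class (461 counted pairs from 357 reactions), the median sizes are 0.8 kcal/mol for the shift of a reaction energy and 0.4 kcal/mol for the change of a difference; in eight pairs out of ten the change stays at 0.9 kcal/mol or less; a lower member can be named at B3LYP-D3(BJ)/def2-SVP in 393 pairs: at ωB97M-V/def2-TZVP the same member is lower in 382, the other in none, and the call is too close in 11; this pair was itself counted. If a further pair from the class is to be judged, take the difference at ωB97M-V/def2-TZVP to be its value at B3LYP-D3(BJ)/def2-SVP: within 0.9 kcal/mol of that value eight times out of ten; of the 393 ranked pairs the ranking survives in 382; one reaction energy alone shifts by 0.8 kcal/mol in the median, at least double the 0.4 kcal/mol of a difference; the 0.9 kcal/mol reflects how the differences scatter, not how accurate either level is. In this pair the difference changes by 0.2 kcal/mol, within the rule's 0.9 kcal/mol; at B3LYP-D3(BJ)/def2-SVP as at ωB97M-V/def2-TZVP, the lower reaction energy belongs to the fluoro member.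

How often such an estimate holds was counted on some computed cases of the class; for further cases it may hold less often.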